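What could the forecaster see, and what was hidden? It had the two drawn structures, `C/C=[C:3](N)\[C:2]([OH:7])=[C:1](/N)O` and `[H]/[O+]=[C-]\C(N)(O)/C(N)=C\C`, the list of bonds that change, and the question. It had no energy, no distance and no frequency.

What do the structures alone say? C3, the carbon that bears an amino group and the propenyl end, is bonded to C2 in the reactant and to C1 in the product. The C1-C3 bond forms and the C2-C3 bond breaks. C1, C2 and C3 make up a ring of three atoms at the transition state. In the product C2 keeps two neighbours, C1 and O7, and is drawn with a negative formal charge next to a positive one on O7.

How high should the barrier be? The forecaster reasoned that this is the reverse of a carbon shift into a carbene centre, so the step should cost a great deal of energy. It thought that the amino and hydroxy groups on C1 would steady the positive character growing there. It thought likewise that the lone pair on O7 would support the divalent C2. Against this, the forecaster argued that the conjugation of the reactant would be lost. The barrier was expected to lie somewhat above the product's energy.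

Where should the transition state sit? The forecaster held that a rearrangement so costly should have a late, product-like transition state. It pictured a bridged arrangement in which C3 would already stand closer to C1 than to C2. The new bond should be approaching its final length, while the old one should be strongly stretched yet still interacting.

What has to be known next is the geometry. The calculation gives 1.73 Å for C1-C3 and 1.86 Å for C2-C3 at the transition state. For reference, the path begins with a C2-C3 distance of 1.46 Å at the reactant end of the path and closes with a C1-C3 distance of 1.53 Å at the product end of the path. Is this a true saddle point? It has a single imaginary frequency of 508i cm-1.

How far have the bonds changed there? A convention is needed: by bond order is meant the Wiberg bond order in the IAO basis, by charge the IAO charge, at B3LYP-D3(BJ)/def2-SVP. The calculation then gives C1-C3 with a bond order of 0.61 at the transition state and C2-C3 with a bond order of 0.46, and on average the two forming and breaking bonds stand at 61% of their change in bond order. As for the course of the path, along the path C1-C3 and C2-C3 change together.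

How high is the climb? Again a convention: barriers are counted from the minimum at the reactant end of the path; unless something else is named they are given in electronic energy, in the gas phase, at ωB97M-V/def2-TZVP//B3LYP-D3(BJ)/def2-SVP. The calculation gives a barrier of 66.2 kcal/mol in electronic energy above the minimum at the reactant end of the path at ωB97M-V/def2-TZVP//B3LYP-D3(BJ)/def2-SVP in the gas phase. The far end of the path is described by a reaction energy of 48.8 kcal/mol in electronic energy between the minima at the two ends of the path at ωB97M-V/def2-TZVP//B3LYP-D3(BJ)/def2-SVP in the gas phase.

Now the guesses, one at a time. On the energy, the blind forecast of 52.0 kcal/mol for the barrier in electronic energy above the minimum at the reactant end of the path at ωB97M-V/def2-TZVP//B3LYP-D3(BJ)/def2-SVP in the gas phase came out 14.2 kcal/mol too low. On the forming bond, the blind forecast of 1.80 Å for C1-C3 at the transition state came out 0.07 Å too long, which counts as a hit. On the breaking bond, the forecast of 2.05 Å for C2-C3 came out 0.19 Å too long. On the position along the path, the blind forecast that the transition state would be late holds: the transition state is late.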